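The question is by how much the barrier of the step `C[CH2:8][CH:4](C[C:9](N)=[O:7])[OH:3]>>C[CH2:8][C:9](N)(C[CH:4]=[O:3])[OH:7]` is corrected, and what margin a further step of the same class needs. In the reactant `C[CH2:8][CH:4]([OH:3])C[C:9](N)=[O:7]`, a hydroxyl group sits on C4, its oxygen O3 bearing H3, and an ethyl group is joined to C4 through its methylene carbon C8; C4 also carries one hydrogen. A separate methylene carbon links C4 to C9, the carbon of a primary amide group, which carries an amino group and a double bond to O7. The class of this step gathers steps that start from one molecule, drawn from two public data sets and recomputed at one level, in each of which, as here, a carbon-carbon bond forms, a hydrogen-oxygen bond forms, a carbon-carbon bond breaks, a hydrogen-oxygen bond breaks, a carbon-oxygen single bond becomes a double bond and a carbon-oxygen double bond becomes a single bond. For the class it counts which bonds change and which of them share an atom, nothing else in the molecule; no member has more than 10 non-hydrogen atoms. Both molecules are neutral, with no formal charge on any atom. Two bonds break. C4-C8 breaks, which takes the ethyl group off C4, and O3-H3 breaks, which takes the hydroxyl hydrogen off O3. Two bonds form. C8-C9 forms, which joins the ethyl group to the amide carbon, and O7-H3 forms, which places H3 on the amide oxygen. C4-O3 rises to a double bond, and C9-O7 drops to a single bond. At the saddle point C4, C8, C9, O7, H3 and O3 form a ring of six atoms. The product `C[CH2:8][C:9](N)([OH:7])C[CH:4]=[O:3]` is an aldehyde at C4, which now bears O3, one hydrogen and the linking methylene carbon; C9 now bears the ethyl group, the amino group, the hydroxyl oxygen O7 and that methylene carbon. The two barriers told here count from the minimum at the reactant end of the path; in this class one molecule passes through the saddle point; all at B3LYP-D3(BJ)/def2-SVP, geometries and harmonic frequencies too, as an ideal gas at 298.15 K and 1 atm. The Gibbs free energy of activation is the electronic barrier plus the changes in zero-point energy and thermal enthalpy, plus the entropy term, which is minus the temperature times the change in entropy. -2.2 kcal/mol: that is the correction of this step, whose barrier is 73.7 kcal/mol in electronic energy and 71.5 kcal/mol in free energy. In the 162 steps counted for this class the median correction is -2.6 kcal/mol, four in five from -4.0 kcal/mol to -1.5 kcal/mol; this step's correction lies inside that range. For a further step of the class: its electronic barrier less 2.6 kcal/mol, margin 1.4 kcal/mol: enough in at least four of five counted steps. The rule's answer for this step is 71.1 kcal/mol, the calculated barrier 71.5 kcal/mol; they part by 0.4 kcal/mol: inside the margin.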